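`O=[C:1]([CH:6]=[N+:5]=[N-:4])[CH2:9]CC1CCC1>>[N:4]#[N:5].O=[C:1]=[CH:6][CH2:9]CC1CCC1`

`O=[C:1]([CH:6]=[N+:5]=[N-:4])[CH2:9]COc1ccccc1>>[N:4]#[N:5].O=[C:1]=[CH:6][CH2:9]COc1ccccc1`

The two reactions drawn here belong to one class: read from left to right, each is a Wolff rearrangement.

Same in both, the cyclobutyl member and the phenoxy member: the reacting end is a diazo ketone. C1 is the carbonyl carbon, with its oxygen on a double bond. C1 holds two carbons. One is C6, the diazo carbon, which carries one hydrogen and the nitrogen pair N5 and N4. The other is C9, a methylene carbon of the chain.

Bond changes, same for both, all in one step: C9-C6 forms, C9-C1 breaks, C6-N5 breaks. Note that C1-C6 rises to a double bond and N4-N5 to a triple bond. N4 and N5 leave as a nitrogen molecule. The other product is a ketene: C1 has double bonds to oxygen and to C6, and C6 carries C9 and one hydrogen.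

The one change is the group at the end of the chain. C9 is bonded to an unlabelled methylene carbon, and the group hangs on that carbon, two bonds from C9. In the cyclobutyl member it is a saturated four-membered carbon ring, attached through one ring carbon. In the phenoxy member it is a benzene ring attached through an oxygen atom. Neither group has a bond that forms or breaks, and each stands unchanged in its ketene.

A gap is called only where it is larger than 1.0 kcal/mol; the two barriers have the same kind of zero: the reactant at its lowest located minimum; the energies in both media rest on the geometries optimised in the gas phase; electronic energy and the level B3LYP-D3(BJ)/def2-SVP apply to every barrier here.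

In the gas phase, the cyclobutyl member has a barrier of 43.6 kcal/mol and the phenoxy member one of 44.9 kcal/mol, a gap of 1.3 kcal/mol with the cyclobutyl member as the lower.

In a conductor-like polarizable continuum model of toluene the calculation gives 43.1 kcal/mol for the cyclobutyl member and 44.8 kcal/mol for the phenoxy member: the two lie 1.7 kcal/mol apart, and the cyclobutyl member has the lower barrier.

With the change of medium the cyclobutyl member's barrier moves by -0.5 kcal/mol and the phenoxy member's by -0.1 kcal/mol; the gap between the two, counted as the phenoxy member's barrier less the cyclobutyl member's, changes from +1.3 kcal/mol to +1.7 kcal/mol, by 0.4 kcal/mol.

With 65 pairs of 69 reactions of this class counted, a gap moves by 0.2 kcal/mol in the median where a barrier moves by 0.3 kcal/mol (sizes alone), and by 0.3 kcal/mol or less in eight pairs of ten; taken over the 24 pairs whose gap is called in the gas phase: the same order in the conductor-like model of toluene in 23, the other order in none, too close to call in 1; this pair is among those counted.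

If a further pair of this class is in question, what the gap is in the gas phase serves as the estimate in the conductor-like model of toluene, and eight of ten stay within 0.3 kcal/mol of that; a barrier by itself moves by 0.3 kcal/mol in the median, more than a gap (0.2 kcal/mol) but less than twice as far; these numbers leave aside how near the continuum model comes to the truth.

With 0.4 kcal/mol, the move of this pair's gap lies beyond the allowance of 0.3 kcal/mol; the pair's order holds: the cyclobutyl member has the lower barrier in the gas phase and in the conductor-like model of toluene.

How often such an estimate holds was counted on some computed cases of the class; for further cases it may hold less often.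

The gas-phase barriers are better taken from ωB97M-V/def2-TZVP, which on the same geometries gives 33.4 kcal/mol for the cyclobutyl member and 33.5 kcal/mol for the phenoxy member. By those values the two barriers are too close to rank. In toluene, by the same solvent shifts as above, they become 32.9 kcal/mol for the cyclobutyl member and 33.4 kcal/mol for the phenoxy member, so there the two barriers are too close to rank.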